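Question: for the ring-forming step `F[C:6]([CH:4]=[CH2:2])=[CH2:7].c1csc([CH:9]=[O:8])c1>>F[C:6]1=[CH:4][CH2:2][O:8][C@@H:9](c2cccs2)[CH2:7]1`, which numbers can rightly be called its barrier, and how do they differ?

Start from the drawn structures. In `F[C:6]([CH:4]=[CH2:2])=[CH2:7]` a fluorine atom sits on C6, one of the two inner carbons of the four-carbon chain C2, C4, C6, C7; both ends, C2 and C7, are plain methylene groups. In `c1csc([CH:9]=[O:8])c1` the aldehyde carbon C9 carries a thiophene ring and one hydrogen, and it is doubly bonded to O8. The product `F[C:6]1=[CH:4][CH2:2][O:8][C@@H:9](c2cccs2)[CH2:7]1` contains a ring of six atoms. Two bonds form, C7-C9 and C2-O8. C6-C4 rises to a double bond, while C7-C6, C4-C2 and C9-O8 each drop to a single bond. At the transition state the reacting atoms form a ring of six atoms, and its shape is endo.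

How high is the saddle point, and in which kind of energy is that said? A convention comes before any number: the level is ωB97M-V/def2-TZVP//B3LYP-D3(BJ)/def2-SVP in the gas phase and the energies are given in electronic energy, unless something else is named; a barrier is counted from the separated molecules. In these terms the calculation finds a barrier of 25.4 kcal/mol in electronic energy above the separated molecules at ωB97M-V/def2-TZVP//B3LYP-D3(BJ)/def2-SVP in the gas phase.

What does each further kind of energy do to this figure? With the vibrational ground level counted, the step has a barrier of 27.1 kcal/mol in electronic energy with zero-point energy above the separated molecules at ωB97M-V/def2-TZVP//B3LYP-D3(BJ)/def2-SVP in the gas phase. The thermal terms then lead to a barrier of 26.2 kcal/mol in enthalpy above the separated molecules at ωB97M-V/def2-TZVP//B3LYP-D3(BJ)/def2-SVP in the gas phase. The next kind is the free energy, where going from electronic energy to free energy (harmonic, 1 atm) at B3LYP-D3(BJ)/def2-SVP in the gas phase raises the barrier, counted from the separated molecules, by 15.0 kcal/mol. On the refined energies this appears as a barrier of 40.4 kcal/mol in free energy (harmonic, 1 atm) above the separated molecules at ωB97M-V/def2-TZVP//B3LYP-D3(BJ)/def2-SVP in the gas phase. Treating the low modes after Grimme yields a barrier of 41.1 kcal/mol in free energy (low modes after Grimme, 1 atm) above the separated molecules at ωB97M-V/def2-TZVP//B3LYP-D3(BJ)/def2-SVP in the gas phase. The standard state of a free energy for dissolved species is the concentration at which every species is taken to be present, by convention one mole per litre. With the harmonic treatment and that state the result is a barrier of 38.5 kcal/mol in free energy (harmonic, 1 M) above the separated molecules at ωB97M-V/def2-TZVP//B3LYP-D3(BJ)/def2-SVP in the gas phase.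

What do other levels give for the same structures? Side by side, on the geometries optimised at B3LYP-D3(BJ)/def2-SVP, the saddle point's and those of the minima on both sides, the barrier in electronic energy above the separated molecules in the gas phase comes to 20.5 kcal/mol at B3LYP-D3(BJ)/def2-SVP, 23.8 kcal/mol at M06-2X/6-311+G(d,p), 25.2 kcal/mol at M06-2X/def2-TZVP, 17.9 kcal/mol at PBE0-D3(BJ)/def2-SVP and 25.4 kcal/mol at ωB97M-V/def2-TZVP. Against the level of the geometry, set against B3LYP-D3(BJ)/def2-SVP, PBE0-D3(BJ)/def2-SVP//B3LYP-D3(BJ)/def2-SVP lowers the barrier, counted from the separated molecules, by 2.6 kcal/mol, both in electronic energy in the gas phase. In the other direction, set against B3LYP-D3(BJ)/def2-SVP, M06-2X/6-311+G(d,p)//B3LYP-D3(BJ)/def2-SVP raises the barrier, counted from the separated molecules, by 3.3 kcal/mol, both in electronic energy in the gas phase. With the other basis set, set against B3LYP-D3(BJ)/def2-SVP, M06-2X/def2-TZVP//B3LYP-D3(BJ)/def2-SVP raises the barrier, counted from the separated molecules, by 4.7 kcal/mol, both in electronic energy in the gas phase.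

What does a surrounding medium change? For acetonitrile, going from the gas phase to a conductor-like polarizable continuum model of acetonitrile at B3LYP-D3(BJ)/def2-SVP, in electronic energy, raises the barrier, counted from the separated molecules, by 1.4 kcal/mol, whereas going from the gas phase to the SMD (solvation model based on density) continuum model of acetonitrile at B3LYP-D3(BJ)/def2-SVP, in electronic energy, moves the barrier, counted from the separated molecules, by 0.7 kcal/mol, which counts as about the same. For toluene, going from the gas phase to a conductor-like polarizable continuum model of toluene at B3LYP-D3(BJ)/def2-SVP, in electronic energy, moves the barrier, counted from the separated molecules, by 0.7 kcal/mol, which counts as about the same, and going from the gas phase to the SMD (solvation model based on density) continuum model of toluene at B3LYP-D3(BJ)/def2-SVP, in electronic energy, moves the barrier, counted from the separated molecules, by 0.6 kcal/mol, which counts as about the same.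

Which single figure combines the low-mode treatment with the one-molar state? That one is a barrier of 39.2 kcal/mol in free energy (low modes after Grimme, 1 M) above the separated molecules at ωB97M-V/def2-TZVP//B3LYP-D3(BJ)/def2-SVP in the gas phase.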